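`N#Cc1cccc([C@:5]2(c3ccccc3)[CH2:4][C:6](=O)[O:9]2)c1`

Two aromatic rings sit on C5 and a carbonyl oxygen sits on C6 in the reaction `N#Cc1cccc([C@:5]2(c3ccccc3)[CH2:4][C:6](=O)[O:9]2)c1>>N#Cc1cccc([C:5](c2ccccc2)=[CH2:4])c1.O=[C:6]=[O:9]`. The step drawn here, read from left to right, is a loss of carbon dioxide from a beta-lactone ([2+2] cycloreversion to an alkene). The reactant `N#Cc1cccc([C@:5]2(c3ccccc3)[CH2:4][C:6](=O)[O:9]2)c1` is built around a four-membered ring of C4, C5, O9 and C6, in that order around the ring, with O9 and C6 belonging to the ester group. C5 is a quaternary carbon and a stereocentre: its four neighbours are C4, O9, a ring carbon of the plain phenyl ring and a ring carbon of the second phenyl ring. That second ring bears a cyano group at the meta position relative to C5. C4 is a methylene carbon between C5 and the carbonyl carbon C6, and C6 bears the carbonyl oxygen as well as O9. No hydrogen stands on C5 or C6. The left side holds this one molecule alone, and the right side holds two. Two bonds break, C4-C6 and C5-O9; they lie opposite each other in the ring and share no atom. No bond to either aromatic ring changes, and the cyano group stays as drawn. C4-C5 rises to a double bond, which gives `[CH2:4]=[C:5](c1ccccc1)c1cccc(C#N)c1`: C4 is now a terminal methylene carbon, and C5 bears the two aromatic rings and no oxygen, with its stereocentre gone. O9-C6 rises to a double bond, which gives `O=[C:6]=[O:9]`, where C6 bears two oxygens, O9 and the former carbonyl oxygen, each by a double bond. Geometries from B3LYP-D3(BJ)/def2-SVP; on them electronic energies in the gas phase, barriers from the reactant at its lowest located minimum. 28.5 kcal/mol at B3LYP-D3(BJ)/def2-SVP, 36.0 kcal/mol at ωB97M-V/def2-TZVP: this step's barrier moves by +7.5 kcal/mol between the two. Among the 166 steps of its class computed alike the median move is +6.4 kcal/mol; between +4.3 kcal/mol and +8.0 kcal/mol lie eight of ten: this step lies inside that span. For a next step of this class computed alike: add the class's median to the barrier at B3LYP-D3(BJ)/def2-SVP and allow for 2.1 kcal/mol: so near the sum came to the barrier at ωB97M-V/def2-TZVP in eight of ten or more of these steps. This step's own sum, 34.9 kcal/mol, misses its barrier at ωB97M-V/def2-TZVP by 1.1 kcal/mol: within the allowance.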